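`C[CH:9]=[CH2:5].C=[CH:8][NH:1]N`

Two bonds have to form, C5-C8 and C9-N1; one has to break, N1-C8; and C9-C5 drops to a single bond. The partners are `[CH2:5]=[CH:9]C` and `C=[CH:8][NH:1]N`. In the first, a double bond joins the terminal carbon C5 to C9, which bears the methyl group. In the second, N1 stands on the vinyl carbon C8 and carries a further nitrogen. The product `C=[CH:8][CH2:5][C@H:9](C)[NH:1]N` has these atoms rearranged: C5 is a methylene carbon between C8 and C9, C9 bears both the methyl group and N1, and C8 keeps its double bond to the terminal methylene carbon.

At the saddle point the reacting atoms C5, C8, N1 and C9 form a ring of four atoms. That saddle point and the minima on both sides were optimised at B3LYP-D3(BJ)/def2-SVP, and every other level discussed here is a single point on those geometries. Two questions are open. How high is the barrier at the level of the geometries themselves? And what value does each further level give for this one saddle point?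

The level is B3LYP-D3(BJ)/def2-SVP in the gas phase and the energies are given in electronic energy, unless something else is named; a barrier is counted from the separated molecules. For the step described above, the calculation finds a barrier of 55.6 kcal/mol in electronic energy above the separated molecules at B3LYP-D3(BJ)/def2-SVP in the gas phase.

The first further level is the same calculation with the dispersion term removed, and it yields a barrier of 61.9 kcal/mol in electronic energy above the separated molecules at B3LYP/def2-SVP//B3LYP-D3(BJ)/def2-SVP in the gas phase. The dispersion term can also be stated as a shift of its own. At B3LYP-D3(BJ)/def2-SVP, in electronic energy, the D3(BJ) dispersion term lowers the barrier, counted from the separated molecules, by 6.3 kcal/mol.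

Two levels remain, and they share a basis set that differs from the one used so far. Taking the first of these, the computed value is a barrier of 58.6 kcal/mol in electronic energy above the separated molecules at M06-2X/def2-TZVP//B3LYP-D3(BJ)/def2-SVP in the gas phase. Against the level of the geometries, the shift is this: in electronic energy in the gas phase, the change from B3LYP-D3(BJ)/def2-SVP to M06-2X/def2-TZVP//B3LYP-D3(BJ)/def2-SVP raises the barrier, counted from the separated molecules, by 3.0 kcal/mol.

The second of the pair brings a barrier of 58.7 kcal/mol in electronic energy above the separated molecules at ωB97M-V/def2-TZVP//B3LYP-D3(BJ)/def2-SVP in the gas phase. Its shift is stated in the same way, for this saddle point alone: in electronic energy in the gas phase, the change from B3LYP-D3(BJ)/def2-SVP to ωB97M-V/def2-TZVP//B3LYP-D3(BJ)/def2-SVP raises the barrier, counted from the separated molecules, by 3.2 kcal/mol.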